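What has to happen at a single saddle point for these two molecules to become one?

The reaction as drawn is `CC(C)(c1c(F)c(F)c(F)c(F)c1F)[C:2]#[CH:5].C[S:3][OH:1]>>CC(C)(c1c(F)c(F)c(F)c(F)c1F)[C:2](=[CH2:5])[S@@:3](C)=[O:1]`.

As drawn, from left to right, this step is a syn addition of a sulfenic acid to an alkyne over five centres, giving the vinyl sulfoxide.

To name the two molecules, partner A is `[CH:5]#[C:2]C(C)(C)c1c(F)c(F)c(F)c(F)c1F`, which bears C2 and C5, and partner B is `C[S:3][OH:1]`, which bears O1, S3 and H1.

The drawing settles the bookkeeping. Two bonds form, C5-H1 and C2-S3, and one breaks, O1-H1. H1 therefore moves from O1 to C5, while S3 joins C2 and keeps its oxygen and its methyl group. The substituents are unequal: C5 carries a single hydrogen, whereas C2 carries a carbon bearing two methyl groups and a ring with five fluorine atoms. Two questions stand open. How far has each of the three bonds come at the transition state? And does H1 leave O1 in step with its arrival at C5?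

Start with the geometry. The optimised saddle point has lengths of 1.45 Å for C5-H1 and 2.37 Å for C2-S3 and 1.16 Å for O1-H1 at the transition state.

Next, the progress of each bond, for which charges are IAO charges and bond orders are Wiberg bond orders in the IAO basis, at B3LYP-D3(BJ)/def2-SVP. In the calculation, C5-H1 has covered 38% of the way to its product bond order at the transition state, C2-S3 has covered 46% of the way to its product bond order, and O1-H1 has covered 39% of the way to its product bond order.

Where does this structure stand between the two ends? Here on average the three forming and breaking bonds stand at 41% of their change in bond order, and this is a central transition state. As for the course of the reaction, the path runs in one stage.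

Now the hydrogen. O1-H1 and C5-H1 are about equally far along at the transition state, and along the path O1-H1 and C5-H1 change together.

Which atoms carry the motion across the saddle point? The structure has a single imaginary frequency of 852i cm-1. Here of the stretching of the three forming and breaking bonds in the imaginary mode, C5-H1 makes up 54%, and of the stretching of the three forming and breaking bonds in the imaginary mode, O1-H1 makes up 44%.

How high is the climb? For the energies, what follows is enthalpy at ωB97M-V/def2-TZVP on geometries from B3LYP-D3(BJ)/def2-SVP in the gas phase, with each barrier counted from the complex of the two partners, wherever nothing else is named. The calculation arrives at a 15.2 kcal/mol barrier above the complex of the two partners, in enthalpy at ωB97M-V/def2-TZVP//B3LYP-D3(BJ)/def2-SVP in the gas phase.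

What does it cost to bend each molecule into shape? Here the electronic distortion energy of partner B at B3LYP-D3(BJ)/def2-SVP in the gas phase, 18.3 kcal/mol, is smaller than that of partner A, 20.7 kcal/mol. Beside this cost stands an electronic interaction energy of -35.5 kcal/mol between the two distorted partners at the transition state at B3LYP-D3(BJ)/def2-SVP in the gas phase.

Which partner gives electrons to the other? Among the frontier orbitals, the gap from the HOMO of partner A to the LUMO of partner B at B3LYP-D3(BJ)/def2-SVP, 7.1 eV, is larger than the gap from the HOMO of partner B to the LUMO of partner A at B3LYP-D3(BJ)/def2-SVP, 5.0 eV. At sulfur, the path has S3 with a charge of 0.31 e at the reactant end of the path and S3 with a charge of 0.62 e at the transition state. At the carbon receiving the hydrogen, it has C5 with a charge of -0.23 e at the reactant end of the path and C5 with a charge of -0.36 e at the transition state.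

Where does the step end? Its last figure is a reaction energy that comes to -21.2 kcal/mol between the minima at the two ends of the path, in enthalpy at ωB97M-V/def2-TZVP//B3LYP-D3(BJ)/def2-SVP in the gas phase.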